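The ring of atoms in which the bonds change, in `CC[C:4](C)=[N+:2]=[N-:7].[CH:3]#[CH:8]>>CC[C@@:4]1(C)[N:2]=[N:7][CH:8]=[CH:3]1`, has five members at the transition state: C4, C3, C8, N7 and N2.

What does each partner bring to that ring? The diazo compound `CC[C:4](C)=[N+:2]=[N-:7]` brings a chain of three atoms: C4, which also carries a methyl and an ethyl group, then N2, then the end nitrogen N7. Acetylene `[CH:3]#[CH:8]` brings two atoms, C3 and C8, joined by a triple bond and each carrying one hydrogen.

Which bonds must form? The two ends of the chain, C4 and N7, each take up a new bond to one acetylene carbon. The C4-C3 bond forms, the N7-C8 bond forms, and the ring closes. C3 and C8 are equivalent as drawn, so the two ways of joining the ends lead to one connectivity.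

What happens to the bonds that are there from the start? Nothing breaks in the drawing. C4-N2 drops to a single bond, and C3-C8 drops to a double bond. N2-N7 stands as a double bond on both sides of the arrow.

What does the product look like? In `CC[C@:4]1(C)[CH:3]=[CH:8][N:7]=[N:2]1` the ring runs C4, N2, N7, C8, C3 and back to C4. C4 now holds four different groups, namely methyl, ethyl, N2 and C3, and the drawing fixes one configuration there. C3 and C8 keep one hydrogen each and share a double bond, and N2 and N7 share the other double bond. The formal charges of the diazo compound, plus on N2 and minus on N7, have gone: the product is drawn with none.

How high is the barrier to this step?

No structure was relaxed in a solvent: each number there rests on single points at the gas-phase geometries and is set against the gas phase; energies are electronic, at B3LYP-D3(BJ)/def2-SVP, the barrier counted from the complex of the two partners; 0.5 kcal/mol or less counts as about the same. The calculation gives this step a barrier of 12.1 kcal/mol in the gas phase. In kcal/mol, acetonitrile moves the barrier up 0.3 in the conductor-like model and down 0.1 in SMD, toluene up 0.2 and 0.0: none by more than 0.5, so all four count as about the same as in the gas phase.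

The charges are IAO charges. The labelled atoms are C4, N2 and N7 of the diazo compound and C3 and C8 of acetylene: at them C4-C3 and N7-C8 form, C4-N2 drops to a single bond and C3-C8 drops to a double bond. The labelled atoms bear 0.13 e less charge, whatever its sign, at the transition state than at the reactant end of the path. Take the 7,221 steps computed alike whose labelled atoms bear over 0.10 e less charge, signs aside, at the transition state: in every 100 of them acetonitrile in the conductor-like model lowers the barrier in 31, leaves it about the same in 37 and raises it in 32; this step is among the 37 with about the same barrier; in SMD acetonitrile leaves this step's barrier about the same.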